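The question: describe the step `N#Cc1ccc([C:8]([CH:9]=[CH2:7])=[N+:6]=[N-:4])cc1>>N#Cc1ccc([C:8]2=[CH:9][CH2:7][N:4]=[N:6]2)cc1` along its path, from the bonds that change to the barrier and the reaction energy.

On the left, C8 carries three groups: the aryl ring, the diazo unit of N6 and N4, and the vinyl unit of C9 and C7. The cyano group stands on the ring carbon opposite the one bonded to C8. C9 bears one hydrogen and C7 is a methylene end. N6 carries the formal positive charge and N4, the terminal nitrogen, the formal negative charge. Read from N4, the atoms N6, C8, C9 and C7 make an open chain of five atoms, with N4 and C7 at its two ends.

On the right stands a five-membered ring that carries the aryl ring. C7 is joined to N4 there, so the chain has closed. C7 stays a methylene group, now between C9 and N4, and C9 still bears its one hydrogen. N4 and N6 carry no formal charge on the right. The aryl ring and the cyano group are drawn alike on both sides.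

C7-N4 forms. C9-C8 rises to a double bond, and C7-C9 and C8-N6 each drop to a single bond. N6-N4 is drawn double on both sides.

As drawn, from left to right, this step is a 1,5-electrocyclisation of a vinyldiazo compound to a 3H-pyrazole. Along the path the bonds change in one stage.

Now the energies and the bond orders along the path. What follows is electronic energy at B3LYP-D3(BJ)/def2-SVP in the gas phase wherever nothing else is named, with each barrier counted from the minimum at the reactant end of the path. By bond order is meant the Wiberg bond order in the IAO basis.

The pair of atoms to look at is C7 and N4, the two ends of the chain. At 25% of the stretch of the path in which the bonds change the electronic energy at B3LYP-D3(BJ)/def2-SVP in the gas phase is 21.1 kcal/mol above the minimum at the reactant end of the path, with C7-N4 at 2.35 Å (bond order 0.25).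

Where does the transition state lie? The transition state comes at 42% of the stretch of the path in which the bonds change. Judged by how far the bond changes have come, the transition state is early.

For this transition state the calculation finds a barrier in electronic energy above the minimum at the reactant end of the path at B3LYP-D3(BJ)/def2-SVP in the gas phase that comes to 24.0 kcal/mol. Beside it stands a barrier in electronic energy above the minimum at the reactant end of the path at ωB97M-V/def2-TZVP//B3LYP-D3(BJ)/def2-SVP in the gas phase that comes to 24.9 kcal/mol.

At what point of the stretch has C7-N4 reached the middle of its change? C7-N4 is half changed at 49% of the stretch of the path in which the bonds change.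

C7 and N4 are again the atoms to look at. At 76% of the stretch of the path in which the bonds change the electronic energy at B3LYP-D3(BJ)/def2-SVP in the gas phase is 10.9 kcal/mol above the minimum at the reactant end of the path, with C7-N4 at 1.83 Å (bond order 0.82).

At 76% of that stretch the path is not yet at its end: the energy there lies 18.8 kcal/mol above the minimum at the product end of the path. For the step as a whole, the calculation gives a reaction energy of -7.9 kcal/mol in electronic energy between the minima at the two ends of the path at B3LYP-D3(BJ)/def2-SVP in the gas phase.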